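Take the seat of a forecaster for a moment. What could it see? It saw the structures, the bonds that change and the setting of the calculation, and it saw no number from that calculation. Here is what you have in front of you: `C1C[N:6]([C@@H](c2ccc(OC)cc2)C1)Cc1oc(cc1)-c1c(F)cccc1.C[CH2:4][Br:8]>>COc1ccc([C@H]2CCC[N@+:6]2(Cc2ccc(-c3ccccc3F)o2)[CH2:4]C)cc1.[Br-:8]`. What happens here is a halide displacement at carbon by a tertiary amine. Read the labels with care. N6 is the ring nitrogen of the substrate, in a five-membered ring, and C4 is the methylene carbon of the bromoethane, bonded to Br8. The bond N6-C4 forms and C4-Br8 breaks. On the right you find a cation, with four carbons on N6, and a bromide ion.

How high should the barrier be? The forecaster reasoned that separating charge between two neutral molecules would cost energy. It expected bromide as a good leaving group and a weak carbon-bromine bond to ease the barrier. It thought that the groups around N6 and the methyl group on C4 would add some cost. The forecaster reasoned that attraction between the large substrate and the bromoethane would pull the transition state down. It concluded that these effects would net out at a single figure. And the two bonds? The forecaster pictured a late transition state with C4-Br8 strongly stretched. It reasoned that N6-C4 should be fairly short yet longer than a finished bond.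

Now turn to the calculation. The neural network potential OrbMol v2 supplied energies and structures. Gas-phase electronic energy is meant, measured from the separate molecules, save where noted. So how high is the climb? This step has a barrier of 23.3 kcal/mol. The blind forecast of 23.0 kcal/mol for the barrier lies 0.3 kcal/mol under the calculated value. The path was followed from a single initial conformer.

What does the saddle point look like? GFN2-xTB gave charges and Wiberg bond orders. At the reacting carbon you find an angle N6-C4-Br8 of 161° in the transition state. And where has the charge gone? The substrate has given up charge at the saddle point, and the bromoethane has taken up charge at the saddle point.

Take C4-Br8, the bond that breaks. The optimised structure has a C4-Br8 bond order of 0.53 at the saddle. For its length you have a C4-Br8 distance of 1.96 Å at the reactant end and a C4-Br8 distance of 2.52 Å at the saddle point. The guess of 2.55 Å for C4-Br8 is 0.03 Å longer than the calculated value.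

Now take N6-C4, the bond that forms. Here the computation yields an N6-C4 bond order of 0.34. For this length you have an N6-C4 length of 1.52 Å at the path's product end and an N6-C4 distance of 2.02 Å at the saddle point. The forecast of 2.00 Å for N6-C4 is 0.02 Å shorter than the calculated value. The potential was trained to match ωB97M-V in def2-TZVPD.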